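`O=c1o[cH:3][cH:5][cH:7][cH:6]1.C1CC1[CH:4]=[CH2:8]>>O=C1O[C@@H:3]2[CH:5]=[CH:7][C@H:6]1[C@@H:4](C1CC1)[CH2:8]2`

`O=c1o[cH:3][cH:5][cH:7][cH:6]1.N#Cc1ccc([CH:4]=[CH2:8])cc1>>N#Cc1ccc([C@@H:4]2[C@H:6]3C(=O)O[C@H:3]([CH:5]=[CH:7]3)[CH2:8]2)cc1`

One class holds both reactions shown: taken from left to right as drawn, either one is a Diels-Alder reaction of a 2-pyrone with an alkene.

The single change between the two reactions is the group on C4: the cyclopropyl member has a cyclopropyl ring there, the 4-cyanophenyl member a 4-cyanophenyl ring. Two molecules stand on the left-hand side of each reaction. One of them, in both members, is the pyrone, a ring that holds an oxygen atom, with a carbonyl group on a carbon next to that oxygen. Going round from the ring oxygen to the carbonyl carbon, the ring carbons are C3, C5, C7 and C6, with double bonds at C5-C3 and C6-C7. The other molecule is the alkene, with its double bond at C4-C8; C8 is a methylene end. One bridged bicyclic molecule stands on the right-hand side of each reaction. It has two bonds that the left-hand side lacks: C6-C4 and C3-C8. No pair of atoms loses its connection. C4-C8, C6-C7 and C5-C3 each drop to a single bond, and C7-C5 rises to a double bond. On both sides, the changed group sits directly on C4, an atom whose bonds change: a carbon of the cyclopropyl ring or of the phenyl ring is bonded to it. The cyano group of the 4-cyanophenyl member stands away from C4, at the para position of that phenyl ring.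

The four reaction energies are electronic energies, computed at B3LYP-D3(BJ)/def2-SVP; both reaction energies are defined alike: the difference between the separate, relaxed molecules of the two sides, with the left-hand side subtracted; a difference of 1.0 kcal/mol or less is too close to call; above that, the lower reaction energy is the more negative or less positive one; the structures of reactants and products were optimised once, in the gas phase, and both media use them.

In the gas phase the reaction energy of the cyclopropyl member is -25.6 kcal/mol and that of the 4-cyanophenyl member -22.9 kcal/mol: a difference of 2.7 kcal/mol, and the cyclopropyl member lies lower.

For the reaction energy in a conductor-like polarizable continuum model of acetonitrile the calculation returns -24.7 kcal/mol for the cyclopropyl member and -22.4 kcal/mol for the 4-cyanophenyl member, so that the cyclopropyl member lies 2.3 kcal/mol lower.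

Run the 4-cyanophenyl member's reaction forwards and the cyclopropyl member's backwards, on paper: the energy of that exchange is the 4-cyanophenyl member's reaction energy less the cyclopropyl member's.

Putting the conductor-like model of acetonitrile in place of the gas phase shifts the cyclopropyl member's reaction energy by +0.9 kcal/mol and the 4-cyanophenyl member's by +0.5 kcal/mol; that takes the difference from +2.7 kcal/mol to +2.3 kcal/mol: a change of 0.4 kcal/mol.

For this class the count runs over 178 pairs, which draw on 125 reactions: 0.4 kcal/mol is the median size of a difference's change, 1.0 kcal/mol that of a reaction energy's shift; in eight pairs out of ten the change is 0.8 kcal/mol or less; for the 124 pairs that can be ranked in the gas phase, the ranking in the conductor-like model of acetonitrile is the same in 115, reversed in none and too close to call in 9; that count includes this pair.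

In the case of one more pair from this class, estimate the difference in the conductor-like model of acetonitrile by the one in the gas phase; eight times out of ten the two lie within 0.8 kcal/mol; in 115 of the 124 ranked pairs the lower member stays the same; the 0.4 kcal/mol of a difference compares with 1.0 kcal/mol for a reaction energy on its own: at least double; what is measured is the change of medium, not the error of the continuum model.

The rule, applied to this pair, misses by 0.4 kcal/mol, within the 0.8 kcal/mol allowed; and the cyclopropyl member keeps the lower reaction energy from the gas phase to the conductor-like model of acetonitrile.

How often such an estimate holds was counted on some computed cases of the class; for further cases it may hold less often.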